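A: How far does the barrier of this step differ from one level of theory to another?

B: Start from the drawing: `CS(=O)(=O)[N:1]=[N+:5]=[N-:4].C/[CH:3]=[CH:2]/CO>>CS(=O)(=O)[N:1]1[N:5]=[N:4][C@@H:2](CO)[C@@H:3]1C`. N1 is the azide nitrogen that carries the methylsulfonyl group through its sulfur atom. N5 is the middle nitrogen, with a positive formal charge, and N4 is the free end of the chain, with a negative formal charge. On the alkene, C3 carries a methyl group and one hydrogen, C2 carries a hydroxymethyl group and one hydrogen, and a double bond joins these two carbons.

Now compare the two sides. Two bonds form, N1-C3 and N4-C2. So the nitrogen bearing the sulfonyl group ends up beside the carbon bearing the methyl group, and N4 ends up beside the carbon bearing the hydroxymethyl group. C3-C2 drops to a single bond, and N1-N5 drops to a single bond. At the saddle point the reacting atoms form a ring of five atoms.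

The step drawn here, read from left to right, is a 1,3-dipolar cycloaddition of an azide to an alkene.

That leaves your question open, along with two others. How high is the barrier? What is the reaction energy? How large is the shift at each further level?

The level is B3LYP-D3(BJ)/def2-SVP in the gas phase, the energies are given in electronic energy and a barrier is counted from the separated molecules, unless something else is named. The saddle point and the minima on both sides were optimised at B3LYP-D3(BJ)/def2-SVP, and each further level here is a single point on those geometries. The calculation places this step at a 10.4 kcal/mol barrier at B3LYP-D3(BJ)/def2-SVP in the gas phase, in electronic energy, above the separated molecules. For the step as a whole, it arrives at a reaction energy of -32.8 kcal/mol at B3LYP-D3(BJ)/def2-SVP in the gas phase, in electronic energy, between the separate, relaxed molecules of the two sides.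

Let us keep the basis set for the moment and change the name of the level. What do we find at B3LYP/def2-SVP? This step has an 18.6 kcal/mol barrier at B3LYP/def2-SVP//B3LYP-D3(BJ)/def2-SVP in the gas phase, in electronic energy, above the separated molecules. Its two sides are separated by a reaction energy of -23.3 kcal/mol at B3LYP/def2-SVP//B3LYP-D3(BJ)/def2-SVP in the gas phase, in electronic energy, between the separate, relaxed molecules of the two sides. Going from B3LYP-D3(BJ)/def2-SVP to B3LYP/def2-SVP//B3LYP-D3(BJ)/def2-SVP, in electronic energy in the gas phase, raises the barrier, counted from the separated molecules, by 8.2 kcal/mol.

What about PBE0-D3(BJ)/def2-SVP, which has that basis set too? Here we meet an 11.0 kcal/mol barrier at PBE0-D3(BJ)/def2-SVP//B3LYP-D3(BJ)/def2-SVP in the gas phase, in electronic energy, above the separated molecules. The step as a whole comes with a reaction energy of -39.9 kcal/mol at PBE0-D3(BJ)/def2-SVP//B3LYP-D3(BJ)/def2-SVP in the gas phase, in electronic energy, between the separate, relaxed molecules of the two sides. Going from B3LYP-D3(BJ)/def2-SVP to PBE0-D3(BJ)/def2-SVP//B3LYP-D3(BJ)/def2-SVP, in electronic energy in the gas phase, moves the barrier, counted from the separated molecules, by 0.6 kcal/mol: the two values count as about the same.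

Two levels remain, and they share a different basis set. What do we find at M06-2X/def2-TZVP? The saddle point now carries a 21.0 kcal/mol barrier at M06-2X/def2-TZVP//B3LYP-D3(BJ)/def2-SVP in the gas phase, in electronic energy, above the separated molecules. Across the step there is a reaction energy of -31.2 kcal/mol at M06-2X/def2-TZVP//B3LYP-D3(BJ)/def2-SVP in the gas phase, in electronic energy, between the separate, relaxed molecules of the two sides. Going from B3LYP-D3(BJ)/def2-SVP to M06-2X/def2-TZVP//B3LYP-D3(BJ)/def2-SVP, in electronic energy in the gas phase, raises the barrier, counted from the separated molecules, by 10.6 kcal/mol.

And what do we find at ωB97X-D/def2-TZVP? On those geometries the step shows a 20.0 kcal/mol barrier at ωB97X-D/def2-TZVP//B3LYP-D3(BJ)/def2-SVP in the gas phase, in electronic energy, above the separated molecules. Between its two sides lies a reaction energy of -31.5 kcal/mol at ωB97X-D/def2-TZVP//B3LYP-D3(BJ)/def2-SVP in the gas phase, in electronic energy, between the separate, relaxed molecules of the two sides. Going from B3LYP-D3(BJ)/def2-SVP to ωB97X-D/def2-TZVP//B3LYP-D3(BJ)/def2-SVP, in electronic energy in the gas phase, raises the barrier, counted from the separated molecules, by 9.6 kcal/mol.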